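`CC(=O)N(C)[C@@H]1C[C@H:8]2[CH:7]=[CH:5][C@@H:3]1[N:6]=[N:9]2>>CC(=O)N(C)[C@@H]1C[CH:8]=[CH:7][CH:5]=[CH:3]1.[N:9]#[N:6]`

`C1CC1[C@@H]1C[C@H:8]2[CH:7]=[CH:5][C@@H:3]1[N:6]=[N:9]2>>C1CC1[C@@H]1C[CH:8]=[CH:7][CH:5]=[CH:3]1.[N:9]#[N:6]`

Each of the two reactions drawn here, read from left to right, is a retro-Diels-Alder loss of dinitrogen from the bridged adduct of an azine and an alkene or allene.

The single change between the two structures is the group on one saturated ring carbon: the acetyl(methyl)amino member carries there an amide nitrogen bearing a methyl and an acetyl group, and the cyclopropyl member a three-membered carbon ring attached through one of its carbons. The rest of the drawing is common to both. Each reactant is a bridged bicycle whose rings are all six-membered. Three bridges link the bridgehead carbons C3 and C8: N6 and N9, joined by a double bond; C5 and C7, joined by a double bond; and a saturated bridge of the substituted carbon and a methylene. The substituted carbon is bonded to C3, and the methylene to C8. In both reactions C8-N9 and N6-C3 break. C8-C7 and C3-C5 each rise to a double bond, C5-C7 drops to a single bond, and N9-N6 becomes a triple bond. The changed group sits next to C3, on a carbon with no bond that breaks. The products are dinitrogen and a cyclohexadiene that keeps the group on its substituted carbon, beside C3.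

Which barrier is the lower is said only for gaps over 1.0 kcal/mol; no structure is optimised anew for either level: the geometries are those of B3LYP-D3(BJ)/def2-SVP; the numbers compared are electronic energies in the gas phase; for either member a barrier is the height above the reactant at its lowest located minimum.

At B3LYP/def2-SVP the barrier is 7.8 kcal/mol for the acetyl(methyl)amino member and 6.6 kcal/mol for the cyclopropyl member; the cyclopropyl member's is the lower by 1.2 kcal/mol.

The acetyl(methyl)amino member comes to a barrier of 8.3 kcal/mol at B3LYP-D3(BJ)/def2-SVP, the cyclopropyl member to one of 6.8 kcal/mol; the cyclopropyl member's is the lower by 1.5 kcal/mol.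

The acetyl(methyl)amino member's barrier moves by +0.5 kcal/mol from B3LYP/def2-SVP to B3LYP-D3(BJ)/def2-SVP, the cyclopropyl member's by +0.2 kcal/mol; the cyclopropyl member's barrier less the acetyl(methyl)amino member's makes a gap of -1.2 kcal/mol before the change and of -1.5 kcal/mol after, a move of 0.3 kcal/mol.

Across 416 counted pairs of 385 reactions in this class, the median size of a barrier's move is 0.3 kcal/mol, that of a gap's move 0.1 kcal/mol; 0.3 kcal/mol or less is the move of eight gaps in ten; the order that is called at B3LYP/def2-SVP, in 70 pairs, stands at B3LYP-D3(BJ)/def2-SVP in 51, is turned round in none and is too close to call in 19; the class's count takes in this pair too.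

Should a further pair of this class come up, what the gap is at B3LYP/def2-SVP serves as the estimate at B3LYP-D3(BJ)/def2-SVP, and eight of ten stay within 0.3 kcal/mol of that; a barrier by itself moves by 0.3 kcal/mol in the median, at least twice as far as a gap (0.1 kcal/mol); how true either level is lies outside these numbers.

The gap of this pair moves by 0.3 kcal/mol, which lies within the 0.3 kcal/mol that covers eight cases of ten; the order of the two holds, with the cyclopropyl member the lower at B3LYP/def2-SVP as at B3LYP-D3(BJ)/def2-SVP.

How often such an estimate holds was counted on some computed cases of the class; for further cases it may hold less often.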